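A pyrrole ring fused to a pyridine ring forms the core of `COc1cnc(-c2ncccn2)c2[nH]cc([C:5](=O)[C:2]([N:4]3[CH2:1]CN(C(=O)c4ccccc4)C[CH2:3]3)=[O:6])c12`. The pyridine ring bears a methoxy group and, on the carbon beside its ring nitrogen, a pyrimidine ring attached by a single bond through the carbon between that ring's nitrogens. The pyrrole ring keeps its hydrogen on nitrogen, and its carbon next to the ring fusion carries a chain of adjacent carbonyl groups: ketone carbon C5 is bonded to amide carbon C2, which holds O6 and N4. N4 belongs to a piperazine ring, and the opposite nitrogen of that ring carries a benzoyl group. No bond forms or breaks: this is a turn about the carbon-nitrogen bond in a tertiary amide. The axis is C2-N4: C2 holds O6 and C5 on the carbonyl side, N4 holds the ring carbons C1 and C3 on the other side, and the fused core and the benzoyl group ride along at the far ends of the chain. The source of the energies and structures is a neural network potential named OrbMol v2. The drawing leaves several matters open. Which ring carbon faces O6 at each end of the turn? How far do the groups on N4 swing at the top, and does N4 keep its shape there? Do the bonds around C2 stretch as the axis turns? What does the crossing cost? The drawing makes C3 and C1 equivalent: the two ends differ only in how the rest is folded. In the first minimum C3 stands on the side of O6, and in the second minimum C1 does. The dihedral angle O6-C2-N4-C1 runs from about 170° through 68° at the saddle to about -10°. At the transition state the torsion angle O6-C2-N4-C3 comes to -56°; it is about 0° in the first minimum and about 180° in the second minimum. At the transition state both groups on N4 lean toward O6, one on each face of the carbonyl plane. At the transition state the angle sum at N4 comes to about 335°; it is 360° in the first minimum and 360° in the second minimum. The bonds around C2 come next. C2-N4 passes from 1.35 Å through 1.43 Å in the transition state to 1.35 Å. C2-O6 passes from 1.22 Å in the first minimum to 1.20 Å in the transition structure and to 1.22 Å in the second minimum. C2-C5 passes from 1.53 Å in the first minimum to 1.53 Å at the transition state and to 1.54 Å in the second minimum. OrbMol v2 stands in for ωB97M-V/def2-TZVPD. The energies complete the picture. Gas-phase electronic energy is meant, measured from the first minimum. The crossing costs a barrier of 18.3 kcal/mol. The path was followed from one starting conformer. 17.1 kcal/mol for the reverse step completes the profile. Counted from the start, the final form is 1.2 kcal/mol higher. Only one of the two paths over the top was followed.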